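Start with the drawing: `[CH:1]#[N+:6][O-:2].C[CH:5]=[O:8]>>C[C@@H:5]1[O:2][N:6]=[CH:1][O:8]1`. Look at the groups around the reacting atoms. C1 carries one hydrogen and is triply bonded to N6. N6 bears a formal plus charge, and O2 on it bears a formal minus charge. C5 carries a methyl group and a hydrogen, and it is doubly bonded to O8. Partner A is `[CH:1]#[N+:6][O-:2]`, which bears C1, O2 and N6, and partner B is `C[CH:5]=[O:8]`, which bears C5 and O8. The step drawn here, read from left to right, is a 1,3-dipolar cycloaddition of a nitrile oxide to a carbonyl group.

What has to change? Two bonds form, C1-O8 and O2-C5, and the product as drawn holds a ring of five atoms: C1, N6, O2, C5 and O8. O8-C5 drops to a single bond. C1-N6 is drawn triple on the left and double on the right. N6-O2 is drawn single on both sides, and the formal charges on N6 and O2 are gone in the product. You now have three questions. How far has each new bond come at the transition state? Which partner gives electrons? And what does it cost to bring the two partners into shape?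

Go to the saddle point now. The path runs in one stage. How long are the new bonds there? The optimised structure has 1.94 Å for C1-O8 and 2.16 Å for O2-C5 at the transition state. Bond orders are Wiberg bond orders in the IAO basis and charges are IAO charges, at B3LYP-D3(BJ)/def2-SVP. What does that mean in bond order? You find C1-O8 with a bond order of 0.33 at the transition state and O2-C5 with a bond order of 0.29. The two forming bonds have made 30% of their change in bond order on average, and at the transition state, C1-O8 and O2-C5 are about equally far along. What about the old bonds at that point? The same structure has C1-N6 with a bond order of 2.19 at the transition state, O8-C5 with a bond order of 1.57 and N6-O2 with a bond order of 1.34. Where does it lie between the two ends? The saddle point is early.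

Which partner gives electrons? Partner A has given up 0.03 e of charge at the transition state, and partner B has taken up 0.03 e of charge at the transition state.

How high is the climb? Energies are given in free energy (harmonic, 1 M) at ωB97M-V/def2-TZVP//B3LYP-D3(BJ)/def2-SVP in the gas phase and a barrier is counted from the complex of the two partners, unless something else is named. For this step the calculation finds a barrier that comes to 23.4 kcal/mol above the complex of the two partners, in free energy (harmonic, 1 M) at ωB97M-V/def2-TZVP//B3LYP-D3(BJ)/def2-SVP in the gas phase. Now the cost of bringing each partner into shape: the electronic distortion energy of partner A at B3LYP-D3(BJ)/def2-SVP in the gas phase, 25.3 kcal/mol, is larger than that of partner B, 4.8 kcal/mol. The 25.3 kcal/mol of electronic energy to distort partner A, the 4.8 kcal/mol of electronic energy to distort partner B and the electronic interaction energy of -17.0 kcal/mol between them add up to the barrier of 13.1 kcal/mol in electronic energy above the separated molecules at B3LYP-D3(BJ)/def2-SVP in the gas phase. And where does the step end? The calculation closes with a reaction energy that comes to -27.2 kcal/mol between the minima at the two ends of the path, in free energy (harmonic, 1 M) at ωB97M-V/def2-TZVP//B3LYP-D3(BJ)/def2-SVP in the gas phase.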